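`C[C:4](=[CH2:8])[N-:7][N+:6]#[C:9]c1ccco1>>C[C:4]1=[N:7][N:6]=[C:9](c2ccco2)[CH2:8]1`

`C[C:4](=[CH2:8])[N-:7][N+:6]#[C:9]c1cccc(F)c1>>C[C:4]1=[N:7][N:6]=[C:9](c2cccc(F)c2)[CH2:8]1`

Read from left to right, both reactions drawn here are of one class: each is a 1,5-electrocyclisation of an N-vinyl nitrile imine.

The 2-furyl member and the 3-fluorophenyl member share one reacting chain, which runs from the terminal methylene carbon C8 through C4, which also bears a methyl group, to N7, N6 and C9. As drawn, C8 and C4 are joined by a double bond, N7 carries a formal negative charge, N6 carries a formal positive charge, and N6 and C9 are joined by a triple bond. In both reactions the chain closes on itself: C9-C8 forms as the new bond, and no bond is drawn as breaking. Within the chain, C4-C8 drops to a single bond, N7-C4 rises to a double bond, and C9-N6 goes from triple to double. The one group that is changed sits on C9, an atom that gains a bond in the closure. In the 2-furyl member it is a furan ring joined through the carbon next to its oxygen; in the 3-fluorophenyl member it is a benzene ring with fluorine meta to the carbon bonded to C9. Each product is a neutral five-membered ring of three carbons and two nitrogens. In it, C8 is a methylene carbon lying between C4 and C9.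

The energies in both media rest on the geometries optimised in the gas phase; every barrier below is an electronic energy at B3LYP-D3(BJ)/def2-SVP; a gap is called only where it is larger than 1.0 kcal/mol; both members' barriers are counted from the reactant at its lowest located minimum.

The 2-furyl member's barrier stands at 16.0 kcal/mol and the 3-fluorophenyl member's at 17.2 kcal/mol in the gas phase, a gap of 1.2 kcal/mol with the 2-furyl member as the lower.

In a conductor-like polarizable continuum model of toluene the calculation gives 14.9 kcal/mol for the 2-furyl member and 16.8 kcal/mol for the 3-fluorophenyl member, a gap of 1.9 kcal/mol with the 2-furyl member as the lower.

The 2-furyl member's barrier moves by -1.1 kcal/mol from the gas phase to the conductor-like model of toluene, the 3-fluorophenyl member's by -0.4 kcal/mol; taken as the 3-fluorophenyl member's barrier less the 2-furyl member's, the gap is +1.2 kcal/mol in the gas phase and +1.9 kcal/mol in the conductor-like model of toluene, a move of 0.7 kcal/mol.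

Over 86 counted pairs, made of 59 reactions of this class, a barrier's move has a median size of 0.3 kcal/mol, a gap's move one of 0.2 kcal/mol, and eight of ten gaps move by no more than 0.4 kcal/mol; 41 of the pairs have a gap that is called in the gas phase: in the conductor-like model of toluene the order is kept in 32 of these, turned round in none and too close to call in 9; the count holds this pair too.

If a further pair of this class is in question, the gap in the conductor-like model of toluene is estimated as the gap in the gas phase, plus or minus 0.4 kcal/mol in eight cases of ten; a barrier by itself moves by 0.3 kcal/mol in the median, more than a gap (0.2 kcal/mol) but less than twice as far; these numbers leave aside how near the continuum model comes to the truth.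

For this pair the gap's move is 0.7 kcal/mol: beyond the 0.4 kcal/mol of eight in ten; the order of the two holds, with the 2-furyl member the lower in the gas phase as in the conductor-like model of toluene.

How often such an estimate holds was counted on some computed cases of the class; for further cases it may hold less often.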